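`C=[C:2](/[N:9]=[CH:1]\[CH3:4])[CH:8]=O`

Three bonds carry the reaction as drawn: C8-H4 forms, C4-H4 breaks and C2-C8 breaks. The starting molecule is `C=[C:2](/[N:9]=[CH:1]\[CH3:4])[CH:8]=O`. In it C2 bears the aldehyde carbon C8 and the imine nitrogen N9. N9 is doubly bonded to C1, and C1 holds the methyl carbon C4 with its hydrogen H4.

What leaves is the aldehyde group, which picks up H4 and becomes formaldehyde, `O=[CH2:8]`. What stays is `C=[C:2]=[N:9][CH:1]=[CH2:4]`. In the drawn structures C4-C1 rises to a double bond, C1-N9 drops to a single bond, and C2-N9 rises to a double bond. The whole change reads `C=[C:2](/[N:9]=[CH:1]\[CH3:4])[CH:8]=O>>C=[C:2]=[N:9][CH:1]=[CH2:4].O=[CH2:8]`.

Which atoms take part at the saddle point? Going round from H4 to C4, C1, N9, C2 and C8, and from C8 to H4 again, the reacting atoms form a ring of six atoms at the transition state.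

Several things are open. Does the hydrogen travel in the same stage in which the carbon-carbon bond gives way? Where on the path does the transition state lie? How high is the climb?

Two conventions come in at this point. For the energies, unless something else is named, an energy here is an electronic energy at B3LYP-D3(BJ)/def2-SVP in the gas phase, and a barrier is counted from the minimum at the reactant end of the path. For the bonds, bond orders are Wiberg bond orders in the IAO basis and charges are IAO charges.

On the number of stages, the path runs in one stage.

Now the path itself, from the reactant end. The thing to look at in the middle of the stretch is where H4 stands between C4 and C8, and how wide the gap between C2 and C8 has become. 50% into the stretch of the path in which the bonds change, the electronic energy at B3LYP-D3(BJ)/def2-SVP in the gas phase stands at 68.2 kcal/mol above the minimum at the reactant end of the path; C8-H4 is 1.49 Å long (bond order 0.29), C4-H4 is 1.28 Å long (0.61), C2-C8 is 2.06 Å long (0.49).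

Where does each of the three bonds pass the midpoint of its own change? For the carbon-carbon bond, C2-C8 reaches half of its change at 49% of the stretch of the path in which the bonds change. For the two bonds to hydrogen, C4-H4 reaches half of its change at 55% of that stretch, and C8-H4 reaches half of its change at 56% of that stretch.

Where is the top of the path? In the calculation the transition state lies at 59% of that stretch. Taken by the bonds, judged by how far the bond changes have come, the transition state is late.

How do the two bonds to H4 compare there? The computed bond orders say that at the transition state, C4-H4 and C8-H4 are about equally far along.

How high is the top? The climb comes out as a 73.2 kcal/mol barrier in electronic energy above the minimum at the reactant end of the path at B3LYP-D3(BJ)/def2-SVP in the gas phase. A single-point energy on the same geometries yields a 78.6 kcal/mol barrier in electronic energy above the minimum at the reactant end of the path at ωB97M-V/def2-TZVP//B3LYP-D3(BJ)/def2-SVP in the gas phase.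

What remains is the product end. The things to look at there are the bond of H4 to the departing carbon C8, the distance of H4 from C4, and the separation between C2 and C8 as formaldehyde parts from the rest. 98% into the stretch of the path in which the bonds change, the electronic energy at B3LYP-D3(BJ)/def2-SVP in the gas phase stands at 56.0 kcal/mol above the minimum at the reactant end of the path; C8-H4 is 1.11 Å long (bond order 0.86), C4-H4 is 1.92 Å long (0.05), C2-C8 is 2.44 Å long (0.06).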